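`CC(=O)OC[SiH2:3][C:1](C)=[O:7]`

C1 of the reactant is a carbonyl carbon: it carries a methyl group, a double bond to O7 and a single bond to Si3. Si3 bears two hydrogens and a methylene group, and the carbon of that methylene group is bound to the oxygen of an acetate ester group. The step as drawn is `CC(=O)OC[SiH2:3][C:1](C)=[O:7]>>CC(=O)OC[SiH2:3][O:7][C:1]C`. As drawn, from left to right, this step is a 1,2-shift of silicon from carbon to oxygen in an acylsilane. Si3-O7 forms and Si3-C1 breaks, so Si3 passes from C1 to O7. C1-O7 drops to a single bond. C1 ends with only the methyl group and O7 as its neighbours, while the ester group and the hydrogens on Si3 are drawn alike on both sides.

The forecaster reasoned that the strong new silicon-oxygen bond would only partly pay for making a carbene at C1. The step should therefore cost energy, and the transition state should lie late. The forecaster expected Si3-C1 to change before Si3-O7, because C1 would have to lose its bond and rehybridize before O7 could capture the silicon. It pictured a single migration through one saddle in one stage. The forecaster guessed a height for the barrier from the small silyl group and the lone methyl group on C1.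

Throughout, energies are given in electronic energy at B3LYP-D3(BJ)/def2-SVP in the gas phase, unless something else is named, and a barrier is counted from the minimum at the reactant end of the path. By bond order is meant the Wiberg bond order in the IAO basis. Where on the path does the transition state lie? The transition state comes at 42% of the stretch of the path in which the bonds change. The blind forecast that the transition state would be late does not hold: judged by how far the bond changes have come at the transition state, 52% on average (under 40% early, over 60% late), the transition state is central; the per cent of the stretch says where it lies on the way, which is another measure. Si3 is the atom to look at there, with its bonds to O7 and C1. 42% into the stretch of the path in which the bonds change, the electronic energy at B3LYP-D3(BJ)/def2-SVP in the gas phase stands at 36.0 kcal/mol above the minimum at the reactant end of the path; Si3-O7 is 1.89 Å long (bond order 0.38), Si3-C1 is 2.05 Å long (0.49). Do Si3-O7 and Si3-C1 change together or one after the other? The blind forecast that Si3-C1 would change before Si3-O7 along the path has the numbers leaning against it: they put Si3-O7 ahead, though not by enough on every measure for a firm call. Si3-O7 reaches half of its change at 34% of the stretch of the path in which the bonds change, and Si3-C1 reaches half of its change at 47% of that stretch. What does the climb cost as Si3 moves from C1 to O7? The calculation gives a barrier of 29.8 kcal/mol in electronic energy above the minimum at the reactant end of the path at ωB97M-V/def2-TZVP//B3LYP-D3(BJ)/def2-SVP in the gas phase. Beside it stands a barrier of 36.0 kcal/mol in electronic energy above the minimum at the reactant end of the path at B3LYP-D3(BJ)/def2-SVP in the gas phase. The blind forecast of 27.0 kcal/mol for the barrier in electronic energy above the minimum at the reactant end of the path at B3LYP-D3(BJ)/def2-SVP in the gas phase was 9.0 kcal/mol too low. On the course of the bonds at Si3, the blind forecast that the path would run in one stage holds: along the path the bonds change in one stage. The next point again concerns Si3-O7 and Si3-C1. 99% into the stretch of the path in which the bonds change, the electronic energy at B3LYP-D3(BJ)/def2-SVP in the gas phase stands at 31.4 kcal/mol above the minimum at the reactant end of the path; Si3-O7 is 1.78 Å long (bond order 0.56), Si3-C1 is 2.46 Å long (0.12). The calculation finds a 30.3 kcal/mol reaction energy in electronic energy between the minima at the two ends of the path at B3LYP-D3(BJ)/def2-SVP in the gas phase.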